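Start with what the reacting atoms carry in `[CH:1]#[N+:9][NH-:7].CCC[CH:2]=[CH2:8]>>CCC[C@@H:2]1[NH:7][N:9]=[CH:1][CH2:8]1`. The nitrile imine `[CH:1]#[N+:9][NH-:7]` is a chain of three atoms, C1, N9 and N7. C1 bears one hydrogen and no other group, N9 bears no hydrogen and holds the formal positive charge, and N7 bears one hydrogen and holds the formal negative charge. The alkene `[CH2:8]=[CH:2]CCC` has a propyl chain and one hydrogen on C2, while C8 is a terminal methylene with two hydrogens. So the one carbon group at the reacting atoms is that propyl chain, standing directly on C2, and its methylene is the group next to C2. As drawn, from left to right, this step is a 1,3-dipolar cycloaddition of a nitrile imine to an alkene.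

Now follow the atoms across the arrow. Two new bonds form. C1-C8 forms between the hydrogen-bearing carbon of the nitrile imine and the methylene end of the alkene. N7-C2 forms between the hydrogen-bearing nitrogen and the alkene carbon with the propyl chain. The alkene bond C8-C2 drops to a single bond. C1-N9 is drawn triple on the left and double on the right. The formal charges on N9 and N7 are gone, and the product is drawn neutral.

In the product `CCC[C@H:2]1[CH2:8][CH:1]=[N:9][NH:7]1` the atoms run round a ring in the order C2, N7, N9, C1, C8. N7 keeps its hydrogen and stands between C2 and N9. C1 keeps its hydrogen and stands between N9 and C8. C8 is now a ring methylene between C1 and C2. C2 keeps its hydrogen and its propyl chain, and with N7 and C8 as its ring neighbours it carries four different groups. It is the one stereocentre of the product, drawn with a defined configuration. As drawn, no bond to hydrogen is made or lost anywhere in this step, and the propyl chain stays unchanged throughout.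

How far have C1-C8 and N7-C2 come at the saddle point of this step?

At B3LYP-D3(BJ)/def2-SVP in the gas phase: electronic energies, counted from the complex of the two partners; a bond's progress is the share made of its change in Wiberg bond order between the path's two ends. This step's barrier is 10.3 kcal/mol and its reaction energy -57.1 kcal/mol. The saddle point in numbers: C1-C8 2.28 Å (bond order 0.28) and N7-C2 2.46 Å (bond order 0.21). On the mean the two forming bonds have come 24% of their way at the saddle point; the 273 steps of its class computed alike show a median of 23%, eight of ten between 19% and 26%: this step lies inside that span. Halved at the median of their reaction energies, -56.0 kcal/mol, these steps show a median of 22% at the saddle points of the more downhill half and of 25% in the other half: in this class the bonds have come less far at the saddle points of the more downhill steps; this step is of the more downhill half. Three classes, computed alike and ordered by their median reaction energies, each with that median and, behind it, the median of how far the bonds have come at its saddle points: this step's own class, 273 steps: -56.0 kcal/mol, 23%; 162 steps of the kind a [3,3]-sigmatropic rearrangement of an allylic cyanate or thiocyanate to an isocyanate or isothiocyanate: -29.8 kcal/mol, 38%; 67 steps of the kind a [1,7]-sigmatropic hydrogen shift: -3.7 kcal/mol, 49%. Eight of ten or more of the steps of this step's class keep within 4 points of its median; allow for as much on a next step of the class; less far the more downhill that next step is.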